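Which bonds have to be made and broken, and between which labelled atoms, in `CO[C:5](=[O:9])[N-:4][N+:6]#[C:1]c1ccccc1>>CO[c:5]1[o:9][c:1](-c2ccccc2)[n:6][n:4]1`, and what barrier does the step carry?

The step drawn here, read from left to right, is a ring closure of an N-acyl nitrile imine to a 1,3,4-oxadiazole. The ring closes through the carbonyl oxygen of the alkoxycarbonyl group on nitrogen, not through that group's alkoxy oxygen.

The one bond to be made is C1-O9, and the drawing has no bond that is broken outright. In the reactant, C1 carries the phenyl group and stands in a triple bond to N6. N6 bears a formal positive charge and is joined to N4, which bears a formal negative charge. N4 carries the methoxycarbonyl group through C5, and C5 holds O9 by a double bond and the methoxy oxygen by a single bond. In the product, O9 is bonded to both C1 and C5, so a five-membered ring of O9, C1, N6, N4 and C5 closes. In a drawing with alternating ring bonds, C5-O9 drops to a single bond, N4-C5 rises to a double bond and C1-N6 drops to a double bond. The formal charges on N4 and N6 are gone, and the product is a neutral oxadiazole.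

The zero of every barrier is the reactant at its lowest located minimum; every structure stays as optimised in the gas phase; a solvent model changes the energy alone; the barriers told here are electronic energies, all at B3LYP-D3(BJ)/def2-SVP. This step has a barrier of 11.4 kcal/mol in the gas phase and one of 13.3 kcal/mol in a conductor-like polarizable continuum model of acetonitrile, a shift of +1.9 kcal/mol with the change of medium. Taking the 134 counted steps of the class together, eight of ten shifts lie from +0.6 kcal/mol to +1.9 kcal/mol, around a median of +1.5 kcal/mol; this step belongs to those counted and lies at the upper edge of that span. For a further step that belongs to this class, the class's rule gives that step's barrier in the conductor-like model of acetonitrile as the one in the gas phase plus 1.5 kcal/mol, plus or minus 0.9 kcal/mol, the farthest that the span runs from its median; what the margin covers is the shift's spread among the counted steps, not a model's error; at 0.9 kcal/mol the margin is over half of the median's 1.5 kcal/mol: the rule says which way the barrier shifts rather than how far. Worked through for this step, 11.4 kcal/mol plus 1.5 kcal/mol equals 12.9 kcal/mol, while the conductor-like model of acetonitrile gives 13.3 kcal/mol; the gap, 0.4 kcal/mol, lies inside the margin; without the 1.5 kcal/mol of the rule the gap is 1.9 kcal/mol.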